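`C[N:9]=[C:7]=[C:1]=[C:2]=[CH:8]C`

A: Two bonds have to be made here, C7-C2 and C8-N9, and none is broken outright. The reactant is `C[N:9]=[C:7]=[C:1]=[C:2]=[CH:8]C`, an open chain running from N9 through C7, C1 and C2 to C8, with a methyl group on each end. The product is `C[N:9]1[C:7]2=[C:1]=[C:2]2[CH:8]1C`.

B: Let me read the product. C7-C2 forms across C1, so C7, C1 and C2 make a three-membered ring. C8-N9 forms as well, so N9, C7, C2 and C8 make a four-membered ring, and the two rings share C7-C2.

A: Yes. And in the drawing C8-C2 drops to a single bond, and N9-C7 drops to a single bond too. The reacting atoms form a ring of four atoms at the transition state.

B: Then the open questions. Do the two new bonds change together or one after the other? Where on the path does the transition state lie? How high is the barrier?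

A: Conventions come before any number: bond orders are Wiberg bond orders in the IAO basis and charges are IAO charges. Also, energies are given in electronic energy at B3LYP-D3(BJ)/def2-SVP in the gas phase, unless something else is named, and a barrier is counted from the minimum at the reactant end of the path.

B: Good. Start on the reactant side of the path. What are the two distances that have to close, and what does the molecule cost there?

A: Looking at C7 against C2 and C8 against N9, at 26% of the stretch of the path in which the bonds change the electronic energy at B3LYP-D3(BJ)/def2-SVP in the gas phase is 42.0 kcal/mol above the minimum at the reactant end of the path, with C7-C2 at 1.83 Å (bond order 0.30), C8-N9 at 3.13 Å (0.03).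

B: Noted. Does the calculation give an order for the two?

A: It does: along the path C8-N9 lags behind C7-C2.

B: Can that be pinned to places on the path?

A: For the carbon-carbon closure, C7-C2 reaches half of its change at 51% of the stretch of the path in which the bonds change. For the closure at nitrogen, C8-N9 reaches half of its change at 91% of that stretch.

B: Now the saddle point. Where is it?

A: In the calculation the transition state lies at 90% of that stretch.

B: And how high is it?

A: The path's own top corresponds to a barrier of 106.9 kcal/mol in electronic energy above the minimum at the reactant end of the path at B3LYP-D3(BJ)/def2-SVP in the gas phase. A single-point energy on the same geometries yields a barrier of 94.4 kcal/mol in electronic energy above the minimum at the reactant end of the path at ωB97M-V/def2-TZVP//B3LYP-D3(BJ)/def2-SVP in the gas phase.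

B: One thing remains, the product end of the stretch. How do the four-membered ring's new contacts and the energy stand there?

A: With both rings to look at, at 99% of the stretch of the path in which the bonds change the electronic energy at B3LYP-D3(BJ)/def2-SVP in the gas phase is 101.6 kcal/mol above the minimum at the reactant end of the path, with C7-C2 at 1.48 Å (bond order 1.02), C8-N9 at 1.67 Å (0.78).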